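The reactant side as drawn is one open chain: an acetyl group sits on the carbon of an imine whose nitrogen bears a hydrogen, and that carbon also holds a vinyl unit ending in a carbon with two amino groups. The whole change is `[H]/[N:9]=[C:7](\[C:1](C)=O)[CH:2]=[C:3](N)N>>C[C:1](=O)[C:3](N)(N)[CH:2]=[C:7]=[NH:9]`. The acetyl group migrates along the chain: C1-C7 breaks and C1-C3 forms, and the product is drawn as a ketenimine.

The IAO charges on the labelled atoms, at B3LYP-D3(BJ)/def2-SVP, in e, each at the reactant end of the path, at the transition state and at the product end: C1 0.36, 0.32, 0.37; C7 0.12, 0.10, 0.20; C2 -0.33, -0.17, -0.32; C3 0.26, 0.18, 0.21; N9 -0.47, -0.37, -0.36. C2 is the carbon with one hydrogen that lies between the imine carbon and the carbon with the two amino groups, and C2 is more positive at the transition state than at either end of the path: by 0.16 e than at the reactant end, by 0.15 e than at the product end. Signs left aside, there is less charge on the labelled atoms at the transition state than at the reactant end of the path or at the product end.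

The Wiberg bond orders (IAO basis, at B3LYP-D3(BJ)/def2-SVP) of the bonds that change, again at the reactant end of the path, the transition state and the product end: C1-C3 0.00, 0.49, 0.90; C1-C7 0.96, 0.47, 0.01; C7-C2 1.17, 1.24, 1.77; C7-N9 1.74, 2.02, 2.10; C3-C2 1.48, 1.11, 0.94. The carbonyl carbon of the acetyl group, C1, is the atom common to C1-C3 and C1-C7, and the bonds that form or break have come about equally far at the transition state: between 52% and 54% of their change in bond order. The synchronicity at the transition state is 0.98: it is counted only over the bonds that form or break (C1-C3 and C1-C7), not over those that only change their order, and 1 would mean that all of them have gone through the same share of their change in bond order. Reactant end of the path, transition state, product end: in that order, the sum of the Wiberg orders of the changing bonds that end at one atom: C2 (C7-C2 and C3-C2): 2.65, 2.35, 2.71, the transition state's the lowest of the three. Of every 100 labelled carbon and hydrogen atoms, in the steps computed for this set as this one was, that have two or more changing bonds and are more positive at the transition state than at either end of the path, the sum of these bonds' orders is lowest at the transition state, by 0.10 or more against both ends, in 84, neither lowest nor highest by that much in 15, and highest in 1; C2 is one of the 84 with the lowest sum at the transition state. For the passage of the acetyl group from the imine carbon to the diamino carbon the calculation gives a barrier of 85.7 kcal/mol in electronic energy above the minimum at the reactant end of the path at ωB97M-V/def2-TZVP//B3LYP-D3(BJ)/def2-SVP in the gas phase.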